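The forecaster could see the structures, the bonds that change and what was asked. It could see no number of the calculation.

The step as drawn is `COC/[CH:5]=[CH:4]/[CH:7]=[CH2:9].C[C:2]([N+](=O)[O-])=[CH2:6]>>COC[C@@H:5]1[CH:4]=[CH:7][CH2:9][CH2:6][C@@:2]1(C)[N+](=O)[O-]`. The step drawn here, read from left to right, is a Diels-Alder reaction. Partner A is `[CH2:9]=[CH:7]/[CH:4]=[CH:5]/COC`, which bears C4, C5, C7 and C9, and partner B is `[CH2:6]=[C:2](C)[N+](=O)[O-]`, which bears C2 and C6. C2 carries the nitro group and a methyl group. C5 carries the methoxymethyl group. C9 and C6 are both methylene ends. C9-C6 forms and C5-C2 forms, and a six-membered ring closes. C7-C4 rises to a double bond. C9-C7 drops to a single bond, C4-C5 drops to a single bond, and C6-C2 drops to a single bond.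

How high should the barrier be? In the forecaster's view the nitro group would pull electron density out of partner B. The forecaster reasoned that partner A would be the electron-rich side of the pair. It judged the methoxymethyl group to be only weakly donating, and it expected a moderate polarisation. The forecaster reasoned that the barrier would sit somewhat below that of an unactivated pair. It also reasoned that bringing two molecules together would carry an entropic cost in free energy. It guessed a single figure from these two lines of thought.

Which forming bond should be the shorter one? The forecaster reasoned that C9-C6 would form first because it would join two unsubstituted ends. It expected C5-C2 to lag because that bond would join two substituted carbons. It also expected positive character to build at the substituted end of partner A. The forecaster guessed a length for each bond at the transition state, with C9-C6 the shorter and C5-C2 clearly the longer.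

What should the transition state look like as a whole? The forecaster reasoned that a transition state of this type would be central, midway along the path.

Now the geometry of the saddle point, which carries a single imaginary frequency of 425i cm-1. The optimised structure has C9-C6 measuring 2.05 Å at the transition state. The forecast of 2.17 Å for C9-C6 was 0.12 Å too long, which counts as a hit.

The other forming bond comes in with C5-C2 measuring 2.60 Å. The forecast of 2.58 Å for C5-C2 was 0.02 Å too short, which counts as a hit. For scale, the finished bonds appear as C9-C6 measuring 1.54 Å at the product end of the path and C5-C2 measuring 1.57 Å.

How far have the bonds come in electronic terms? Bond orders are Wiberg bond orders in the IAO basis and charges are IAO charges, at B3LYP-D3(BJ)/def2-SVP. The two new links show a C9-C6 bond order of 0.47 at the transition state and a C5-C2 bond order of 0.19. Within partner A the calculation has a C7-C4 bond order of 1.35, a C9-C7 bond order of 1.44 and a C4-C5 bond order of 1.56. Partner B has a C6-C2 bond order of 1.42. C9-C6 has made 46% of its change in bond order, and C5-C2 has made 20% of its change in bond order. On average the two forming bonds stand at 33% of their change in bond order. The pair shows a synchronicity of 0.60 at the transition state. The blind forecast that the transition state would be central does not hold: the transition state is early.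

What does the motion over the saddle point look like? Of the stretching of the two forming bonds in the imaginary mode, C9-C6 makes up 80%. The path has a single stage.

That leaves the energies. Unless something else is named, barriers are counted from the separated molecules and given in free energy (harmonic, 1 atm), in the gas phase, at ωB97M-V/def2-TZVP//B3LYP-D3(BJ)/def2-SVP. The overall balance of the step is a reaction energy of -28.3 kcal/mol at ωB97M-V/def2-TZVP//B3LYP-D3(BJ)/def2-SVP in the gas phase, in free energy (harmonic, 1 atm), between the separate, relaxed molecules of the two sides.

Which orbital pairing lies closer? The gap from the HOMO of partner B to the LUMO of partner A at B3LYP-D3(BJ)/def2-SVP, 7.3 eV, is larger than the gap from the HOMO of partner A to the LUMO of partner B at B3LYP-D3(BJ)/def2-SVP, 3.6 eV.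

What does it cost to bring the partners into the shape of the saddle point? The electronic distortion energy of partner B at B3LYP-D3(BJ)/def2-SVP in the gas phase, 11.7 kcal/mol, is smaller than that of partner A, 16.7 kcal/mol. The 16.7 kcal/mol of electronic energy to distort partner A, the 11.7 kcal/mol of electronic energy to distort partner B and the electronic interaction energy of -23.5 kcal/mol between them add up to the barrier of 4.9 kcal/mol in electronic energy above the separated molecules at B3LYP-D3(BJ)/def2-SVP in the gas phase.

The last question is the climb in the quantity the opening asked about. The calculation arrives at a barrier of 30.2 kcal/mol at ωB97M-V/def2-TZVP//B3LYP-D3(BJ)/def2-SVP in the gas phase, in free energy (harmonic, 1 atm), above the separated molecules. The blind forecast of 26.0 kcal/mol for the barrier in free energy (harmonic, 1 atm) above the separated molecules at ωB97M-V/def2-TZVP//B3LYP-D3(BJ)/def2-SVP in the gas phase was 4.2 kcal/mol too low.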